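`CCS/[CH:8]=[CH:5]/[CH:3]=[CH2:4].COC(=O)C[CH:6]=[O:2]`

Two bonds have to be made, C8-C6 and C4-O2, and we write them into the reaction as drawn: `CCS/[CH:8]=[CH:5]/[CH:3]=[CH2:4].COC(=O)C[CH:6]=[O:2]>>CCS[C@H:8]1[CH:5]=[CH:3][CH2:4][O:2][C@@H:6]1CC(=O)OC`. Nothing is severed outright. As drawn, from left to right, this step is a hetero-Diels-Alder reaction of a diene with a heterodienophile.

Let us read the board slowly. C8 carries the ethylthio group and stands at one end of the carbon chain C8, C5, C3, C4; C4 is a methylene end. C6 is the aldehyde carbon and O2 is its oxygen, and a methylene group joins C6 to the ester group. Along the chain, C8-C5 drops to a single bond, C3-C4 drops to a single bond, and C5-C3 rises to a double bond. At the aldehyde, C6-O2 drops to a single bond. The product is a six-membered ring that holds O2, with the ethylthio group on C8 and the ester arm on C6.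

Between these two sides the calculation finds a saddle point where the reacting atoms form a ring of six atoms, exo in shape. That saddle point and the minima on both sides are optimised at B3LYP-D3(BJ)/def2-SVP in the gas phase, and every other level here is a single point on those geometries.

So what do we ask? How high is the barrier at the geometry's own level? What does each other level give for the barrier and the reaction energy? How far does each barrier lie from the first one?

For the energies, unless something else is named, barriers are counted from the separated molecules and given in electronic energy, in the gas phase, at B3LYP-D3(BJ)/def2-SVP. We begin by writing down a 15.7 kcal/mol barrier at B3LYP-D3(BJ)/def2-SVP in the gas phase, in electronic energy, above the separated molecules. For the whole step the calculation has a -28.0 kcal/mol reaction energy at B3LYP-D3(BJ)/def2-SVP in the gas phase, in electronic energy, between the separate, relaxed molecules of the two sides.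

Next on the board goes B3LYP/6-31G(d), as a single point. Its entry for the climb is a 27.1 kcal/mol barrier at B3LYP/6-31G(d)//B3LYP-D3(BJ)/def2-SVP in the gas phase, in electronic energy, above the separated molecules. The whole step stands at a -17.8 kcal/mol reaction energy at B3LYP/6-31G(d)//B3LYP-D3(BJ)/def2-SVP in the gas phase, in electronic energy, between the separate, relaxed molecules of the two sides. How far apart do these two barriers lie? From B3LYP-D3(BJ)/def2-SVP to B3LYP/6-31G(d)//B3LYP-D3(BJ)/def2-SVP the barrier, counted from the separated molecules, rises by 11.4 kcal/mol; both barriers are in electronic energy in the gas phase.

Now we keep that basis set and take another functional, M06-2X/6-31G(d). Here we write an 18.6 kcal/mol barrier at M06-2X/6-31G(d)//B3LYP-D3(BJ)/def2-SVP in the gas phase, in electronic energy, above the separated molecules. For the whole step we write a -33.9 kcal/mol reaction energy at M06-2X/6-31G(d)//B3LYP-D3(BJ)/def2-SVP in the gas phase, in electronic energy, between the separate, relaxed molecules of the two sides. And the distance from the geometry's own level? From B3LYP-D3(BJ)/def2-SVP to M06-2X/6-31G(d)//B3LYP-D3(BJ)/def2-SVP the barrier, counted from the separated molecules, rises by 2.9 kcal/mol; both barriers are in electronic energy in the gas phase.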